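Notes to self, so I can reread this later. Bonds to make in `COC(=O)[C:4](S(C)(=O)=O)=[N+:2]=[N-:5].c1coc([C:7]#[CH:1])c1>>COC(=O)[C@@:4]1(S(C)(=O)=O)[N:2]=[N:5][CH:1]=[C:7]1c1ccco1`: C4-C7 and N5-C1. Nothing is drawn as breaking outright. C4-N2 drops to a single bond, and C7-C1 is drawn triple on the left and double on the right.

Now the atoms. C4 carries the ester group and the methylsulfonyl group and stands at one end of the diazo unit, with N2 in the middle and N5 at the terminus. N2 has the formal plus charge and N5 the formal minus charge. On the alkyne, C7 bears the furan ring and C1 bears the hydrogen. So C4 ends up joined to the carbon with the furan ring, and N5 to the carbon with the hydrogen. In the product, C4 keeps both of its groups, the formal charges are gone, and C4, N2, N5, C1 and C7 make a ring of five atoms.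

As drawn, from left to right, this step is a 1,3-dipolar cycloaddition of a diazo compound to an alkyne.

At the saddle point the reacting atoms form a ring of five atoms, and the ester carbonyl group is s-trans to the reacting C4-N2 double bond. The saddle point and the minima on both sides were optimised at B3LYP-D3(BJ)/def2-SVP. The levels M06-2X/6-311+G(d,p) and PBE0-D3(BJ)/def2-TZVP are single points on those geometries.

What is open: how high is the barrier at the geometry's own level? What do the two other levels give for this saddle point? How large is the shift for each of them, and which way does it go?

For the bookkeeping, what follows is electronic energy at B3LYP-D3(BJ)/def2-SVP in the gas phase wherever nothing else is named, with each barrier counted from the separated molecules. The calculation gives this step a 13.2 kcal/mol barrier in electronic energy above the separated molecules at B3LYP-D3(BJ)/def2-SVP in the gas phase. For the same saddle point, the next single point yields a 19.3 kcal/mol barrier in electronic energy above the separated molecules at M06-2X/6-311+G(d,p)//B3LYP-D3(BJ)/def2-SVP in the gas phase. The remaining one comes out as an 18.7 kcal/mol barrier in electronic energy above the separated molecules at PBE0-D3(BJ)/def2-TZVP//B3LYP-D3(BJ)/def2-SVP in the gas phase.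

Now the two sides of the step, reactants against product. The whole step has a reaction energy of -56.4 kcal/mol in electronic energy between the separate, relaxed molecules of the two sides at B3LYP-D3(BJ)/def2-SVP in the gas phase. Next on my list is a reaction energy of -51.3 kcal/mol in electronic energy between the separate, relaxed molecules of the two sides at M06-2X/6-311+G(d,p)//B3LYP-D3(BJ)/def2-SVP in the gas phase. That leaves a reaction energy of -54.4 kcal/mol in electronic energy between the separate, relaxed molecules of the two sides at PBE0-D3(BJ)/def2-TZVP//B3LYP-D3(BJ)/def2-SVP in the gas phase.

Back to the saddle point for the last open question, level by level. Taking the levels in the same order, set against B3LYP-D3(BJ)/def2-SVP, M06-2X/6-311+G(d,p)//B3LYP-D3(BJ)/def2-SVP raises the barrier, counted from the separated molecules, by 6.2 kcal/mol, both in electronic energy in the gas phase. And for the other single point, set against B3LYP-D3(BJ)/def2-SVP, PBE0-D3(BJ)/def2-TZVP//B3LYP-D3(BJ)/def2-SVP raises the barrier, counted from the separated molecules, by 5.6 kcal/mol, both in electronic energy in the gas phase.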